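Bonds to account for in `CCC(=O)C(C)(C)[C:1]#[CH:5].C[S:9][OH:4]>>CCC(=O)C(C)(C)[C:1](=[CH2:5])[S@:9](C)=[O:4]`: C5-H4 forms, C1-S9 forms, O4-H4 breaks. The step drawn here, read from left to right, is a syn addition of a sulfenic acid to an alkyne over five centres, giving the vinyl sulfoxide. The alkyne `[CH:5]#[C:1]C(C)(C)C(=O)CC` is terminal: C5 is the end carbon and carries one hydrogen, and C1 is the internal carbon. C1 is attached to a quaternary carbon that bears two methyl groups and the carbonyl carbon of a ketone, whose other side is an ethyl group. The sulfenic acid `C[S:9][OH:4]` is a short chain: a methyl group on S9, S9 joined to O4, and O4 carrying H4. Note the direction of the addition: sulfur goes to the internal carbon C1, hydrogen to the terminal carbon C5. The product `[CH2:5]=[C:1]([S@:9](C)=[O:4])C(C)(C)C(=O)CC` has C1-C5 drawn as a double bond where the alkyne has a triple bond, and S9-O4 drawn as a double bond where the sulfenic acid has a single bond. C5 is now a terminal methylene, and C1 bears S9 next to the quaternary carbon. S9 is a stereocentre as drawn, a sulfoxide sulfur with O4 as its oxygen. On geometries from B3LYP-D3(BJ)/def2-SVP throughout: electronic energies in the gas phase, with barriers from the separated molecules. 4.8 kcal/mol at B3LYP-D3(BJ)/def2-SVP, 7.5 kcal/mol at B3LYP-D3(BJ)/def2-TZVP: this step's barrier moves by +2.7 kcal/mol between the two. In its class the 338 steps computed alike have a median move of +1.7 kcal/mol; the middle eight tenths reach from +1.2 kcal/mol to +2.8 kcal/mol: this step lies inside that span. The B3LYP-D3(BJ)/def2-TZVP barrier of a next step computed alike is estimated from its B3LYP-D3(BJ)/def2-SVP barrier by adding the class's median, and 1.1 kcal/mol is the allowance: for eight of ten or more of the counted steps the allowance was enough. Before anything is added, this step's two barriers stand 2.7 kcal/mol apart; with the median added the sum reads 6.5 kcal/mol and misses by 1.0 kcal/mol: within the allowance. This step belongs to the 338 steps counted.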